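`C/[C:6]([C:4](=[O:2])[OH:5])=[C:9](\N)O`

Four atoms make up the ring in which the bonds change at the saddle point: O5, C4, C6 and C9. In the reactant `C/[C:6]([C:4](=[O:2])[OH:5])=[C:9](\N)O` the hydroxyl oxygen O5 belongs to the carboxylic acid group at C4, and C4 is attached to C6. C6 is joined by a double bond to C9, which carries an amino group and a hydroxyl group. In the product `C[C:6](=[C:4]=[O:2])[C:9](N)(O)[OH:5]` the hydroxyl group of O5 stands on C9. The drawn structures give the bookkeeping. C9-O5 forms. C4-O5 breaks. C9-C6 drops to a single bond. C4-C6 rises to a double bond. C4 then holds two double bonds, one to C6 and one to O2, and C9 carries an amino group and two hydroxyl groups. The hydroxyl group thus migrates across three carbon atoms from one end to the other, and the whole change takes place in a single reaction step.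

The saddle point and the minima on both sides of it were optimised at B3LYP-D3(BJ)/def2-SVP; every other level enters as a single point on those geometries. Two questions are open. How high is the barrier of this hydroxyl shift? By how much does the number move when the level changes?

An energy needs a convention: the level is B3LYP-D3(BJ)/def2-SVP in the gas phase and the energies are given in electronic energy, unless something else is named; a barrier is counted from the minimum at the reactant end of the path. For the climb from the acid to the four-membered saddle point, with the saddle point and the minima on both sides kept as optimised at B3LYP-D3(BJ)/def2-SVP, the barrier in electronic energy above the minimum at the reactant end of the path in the gas phase comes to 56.0 kcal/mol at B3LYP-D3(BJ)/def2-SVP, 55.9 kcal/mol at B3LYP/def2-SVP, 57.2 kcal/mol at M06-2X/def2-TZVP and 53.6 kcal/mol at ωB97M-V/def2-TZVP.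

The reaction energies are a separate matter. For the geometry's own level the calculation gives a reaction energy of 37.3 kcal/mol in electronic energy between the minima at the two ends of the path at B3LYP-D3(BJ)/def2-SVP in the gas phase. With the dispersion term left out it gives a reaction energy of 37.2 kcal/mol in electronic energy between the minima at the two ends of the path at B3LYP/def2-SVP//B3LYP-D3(BJ)/def2-SVP in the gas phase. The next level yields a reaction energy of 32.0 kcal/mol in electronic energy between the minima at the two ends of the path at M06-2X/def2-TZVP//B3LYP-D3(BJ)/def2-SVP in the gas phase. The remaining level yields a reaction energy of 31.8 kcal/mol in electronic energy between the minima at the two ends of the path at ωB97M-V/def2-TZVP//B3LYP-D3(BJ)/def2-SVP in the gas phase.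

Now the shifts of the barrier against the geometry's own level, in the same order of levels. According to the calculation, at B3LYP-D3(BJ)/def2-SVP, in electronic energy, the D3(BJ) dispersion term moves the barrier, counted from the minimum at the reactant end of the path, by 0.2 kcal/mol, which counts as about the same. For the next level, going from B3LYP-D3(BJ)/def2-SVP to M06-2X/def2-TZVP//B3LYP-D3(BJ)/def2-SVP, in electronic energy in the gas phase, raises the barrier, counted from the minimum at the reactant end of the path, by 1.2 kcal/mol. For the remaining level, going from B3LYP-D3(BJ)/def2-SVP to ωB97M-V/def2-TZVP//B3LYP-D3(BJ)/def2-SVP, in electronic energy in the gas phase, lowers the barrier, counted from the minimum at the reactant end of the path, by 2.4 kcal/mol.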